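In the forecaster's view the first thing to see in `c1c2c(cc(C(=O)c3ccccc3)c1)[C@@H](CS2)[C@]([NH+:2]1CCCC1)(OCC(F)(F)F)[O-:3].c1ccc[nH:4][c:5]1=[O:1]>>c1c2SC[C@H](c2cc(C(c2ccccc2)=O)c1)[C@]([OH:3])([N:2]1CCCC1)OCC(F)(F)F.c1cc[c:5]([n:4]c1)[OH:1]` was a pair of separated charges on the adduct, which would be very costly. The change drawn is a proton relay by way of 2-pyridone that turns a zwitterionic tetrahedral adduct into the neutral one. In the substrate one carbon bears O3, N2 and a trifluoroethoxy group. O3 carries a formal negative charge, and N2 carries H2 and a formal positive charge. In the pyridone N4 carries H4, and C5 carries O1 in a double bond. Between the two sides O3-H4 and H2-O1 form, N2-H2 and N4-H4 break, and O1-C5 drops to a single bond.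

The forecaster reasoned that O3 would remain a strong base. It reasoned that the ammonium would remain a good acid. The forecaster judged that the trifluoroethoxy group would temper the basicity of O3 only a little. The forecaster assumed that the reactant minimum would hold both contacts short and the heavy atoms close. It concluded that the cyclic array would need little reorganisation. The forecaster expected the proton motion to carry little entropy penalty, so the free energy barrier should stay close to the electronic one. It concluded that the barrier would reflect only that small need for reorganisation.

For the lengths at the transition state, the forecaster argued from the strength of the two partners. It expected the alkoxide to be the strongest driving partner, so H4 should be well advanced in leaving N4. The forecaster reasoned that O1 would become strongly basic only once N4 had begun to lose its hydrogen. It expected H2 to sit fairly far from O1 at the transition state.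

The scale is gas-phase free energy (low modes after Grimme, at 298 K and 1 atm), from the reactant-side minimum, unless noted; at the reactant end the molecules lie together as a single complex. The origin of energies and geometries is a neural network potential, OrbMol v2. For this double proton transfer the calculation finds a barrier of 2.0 kcal/mol; the blind guess of 3.0 kcal/mol for the barrier was 1.0 kcal/mol too high. The same step carries a reaction energy of -1.8 kcal/mol, from the first minimum to the last, where the products remain together as one complex. One initial conformer lies behind the barrier.

The geometry comes next, beginning with the hydrogen that the pyridone gives up. The reactant has N4-H4 measuring 1.04 Å in the path's first minimum. The saddle point shows N4-H4 measuring 1.35 Å at the saddle point. The forecast of 1.25 Å for N4-H4 ended up 0.10 Å too short. The receiving oxygen O3 appears in the same picture with O3-H4 at 1.16 Å in the transition structure, and the product has O3-H4 at 0.99 Å in the path's last minimum.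

Bond orders offer a second measure of the same structure. GFN2-xTB gave the Wiberg bond orders. Around H4 the computation yields a bond order of 0.36 for N4-H4 in the transition state and a bond order of 0.50 for O3-H4. Around H2 the saddle point has a bond order of 0.62 for N2-H2 and a bond order of 0.27 for H2-O1. In the pyridone ring the carbon-oxygen bond appears with a bond order of 1.35 for O1-C5.

The remaining distances concern H2. The reactant holds it at an N2-H2 distance of 1.05 Å at the start of the path, and the optimised saddle point has an N2-H2 separation of 1.14 Å at the saddle. N2-H2 at the saddle point, 1.14 Å, is shorter than N4-H4, 1.35 Å. On the product side the hydroxy group of the new tautomer has an H2-O1 distance of 1.00 Å at the path's end. The transition state itself shows an H2-O1 length of 1.39 Å in the transition structure; the forecast of 1.40 Å for H2-O1 lay 0.01 Å too long. The potential mimics ωB97M-V/def2-TZVPD. The energy of the saddle point was lowered by three tenths of a kcal/mol, to match DFT on like steps.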